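Let us start with what is on the board: `Clc1ccccc1/[CH:1]=[CH:2]\[CH2:8][O:9][CH:6]=[CH2:4]`. An ortho-chlorophenyl group sits on C1, and C1 is joined by a double bond to C2. The aryl group and the methylene carbon C8 stand cis across that double bond. C8 carries the ether oxygen O9, and O9 carries a vinyl group, with C6 double-bonded to the terminal methylene carbon C4. The aryl group is the one substituent on the six reacting atoms, and its chlorine stands on the ring carbon next to the point of attachment.

Now we write out the change: `Clc1ccccc1/[CH:1]=[CH:2]\[CH2:8][O:9][CH:6]=[CH2:4]>>Clc1ccccc1[C@H:1]([CH2:4][CH:6]=[O:9])[CH:2]=[CH2:8]`. The new bond C4-C1 forms and O9-C8 breaks. C6-O9 rises to a double bond, C8-C2 rises to a double bond, and C4-C6 and C2-C1 each drop to a single bond. C1 ends up bearing the aryl group, a vinyl group made of C2 and C8, and a chain through C4 and C6 that ends in the aldehyde oxygen O9.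

Where is the fork, then? Both paths make and break exactly these bonds and end at `C=C[C@@H](CC=O)c1ccccc1Cl`. They go by different names: the six reacting atoms form a ring at the transition state, a boat on one path and a chair on the other.

What would one expect of the two shapes? The forecaster reasoned that a chair should keep the two fragments staggered. It thought that a boat would bring eclipsing between the C2-C8 fragment and the C6-C4 fragment. The forecaster argued that the cis aryl group on C1 would be forced pseudo-axial in the chair. It reasoned, mistakenly, that the same group could lie pseudo-equatorial in the boat, where the cis geometry in fact holds it pseudo-axial as well. The forecaster thought that the ortho chlorine would add to that penalty. The forecaster expected that this penalty would erode the usual advantage of the chair without removing it. The forecaster expected that the chair path would have the lower barrier, and it thought that the cis aryl group would shrink the gap between the two barriers.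

Unless something else is named, an energy here is an electronic energy at ωB97M-V/def2-TZVP on geometries from B3LYP-D3(BJ)/def2-SVP in the gas phase, and a barrier is counted from the reactant at its lowest located minimum. On the order of the two barriers: the blind forecast that the chair path would have the lower barrier holds: the barrier in electronic energy above the reactant at its lowest located minimum at ωB97M-V/def2-TZVP//B3LYP-D3(BJ)/def2-SVP in the gas phase on the boat path, 40.8 kcal/mol, is higher than that on the chair path, 36.6 kcal/mol. The blind forecast of 2.0 kcal/mol for the gap by which the chair path would lie below the other, both barriers taken in electronic energy above the reactant at its lowest located minimum at ωB97M-V/def2-TZVP//B3LYP-D3(BJ)/def2-SVP in the gas phase, came out 2.2 kcal/mol too small.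

In the calculation, the chair path is favoured over the boat path, of the paths computed; the barrier in electronic energy above the reactant at its lowest located minimum at ωB97M-V/def2-TZVP//B3LYP-D3(BJ)/def2-SVP in the gas phase of the chair path lies 4.2 kcal/mol below that of the boat path.

We turn to the overall change from reactant to product, where the reaction energy in electronic energy between the separate, relaxed molecules of the two sides at ωB97M-V/def2-TZVP//B3LYP-D3(BJ)/def2-SVP in the gas phase on the boat path, -15.6 kcal/mol, and that on the chair path, -15.6 kcal/mol, are about the same.

Then we go inside the two transition states. By bond order is meant the Wiberg bond order in the IAO basis, by charge the IAO charge, at B3LYP-D3(BJ)/def2-SVP. Where along the path does each saddle point stand? The transition state is central in both paths. How evenly do the forming and the breaking bond move? Here the synchronicity at the boat transition state, 0.59, is smaller than that at the chair transition state, 0.65. And which of the two, O9-C8 or C4-C1, has moved on the greater distance? At the boat transition state, O9-C8 is further along than C4-C1, and O9-C8 is further along than C4-C1 at the chair transition state.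

Next we put the shares of bond change and the charges side by side. The two paths are about the same in the mean share of their change in bond order that the two forming and breaking bonds have made, the charge on O9, the charge on C8 and the charge on C1, all at the transition state. The optimised structures put -0.33 e on C4 at the boat transition state, against -0.31 e on C4 at the chair transition state.

One last pair of barriers belongs on the board: the barrier in electronic energy above the reactant at its lowest located minimum at B3LYP-D3(BJ)/def2-SVP in the gas phase on the boat path, 33.1 kcal/mol, is higher than that on the chair path, 29.7 kcal/mol.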